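How high is the barrier for this step, and what does its transition state look like: `[CH2:3]=[N+:5]=[N-:2].CC(C)C[CH:1]=[C:4](C)C>>CC(C)C[C@@H:1]1[N:2]=[N:5][CH2:3][C:4]1(C)C`?

The forecaster reasoned that C3 would be the nucleophilic end of the diazo unit. It thought C4 would be the alkene carbon best able to accept charge, with its two methyl groups. Let us put names to what stands on the page before we follow that thought further. The step drawn here, read from left to right, is a 1,3-dipolar cycloaddition of a diazo compound to an alkene. Partner A is `[CH2:3]=[N+:5]=[N-:2]`, which bears N2, C3 and N5, and partner B is `C[C:4](C)=[CH:1]CC(C)C`, which bears C1 and C4. C3 and N2 are the two ends of partner A, and C1 and C4 are the two carbons of the double bond in partner B. Two bonds form, C3-C4 and N2-C1, and they close a ring of five atoms in the product. C4-C1 drops to a single bond, and C3-N5 drops to a single bond as well.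

Back to the forecaster, then. From its first thought the forecaster inferred that C3-C4 should be the more advanced of the two forming bonds at the transition state. It expected the two bonds to be unequal in length, with the carbon-carbon bond the shorter one. The forecaster pictured both bonds as still long.

The barrier came next. The forecaster reasoned that the three alkyl groups on the alkene would raise its filled orbital. It reasoned, mistakenly, that they would leave the empty orbital where it was; alkyl groups raise that orbital too, though by less. It thought they would give no help to the main orbital interaction with the dipole. The quaternary centre forming at C4 was thought to add to the cost of the approach past two methyl groups. The forecaster concluded that the barrier should stand somewhat above that of an unsubstituted alkene.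

Last came the look of the transition state. The forecaster reasoned that forming two sigma bonds at the cost of one pi bond and part of the dipole's pi system should release energy. It thought this would move the transition state toward the early side. It judged that the unequal bonds and the height of the barrier would count the other way. The forecaster concluded that the transition state would be central.

Now to the calculation. The path runs in one stage. Start with the forming bonds. The optimised structure of the saddle point has C3-C4 measuring 2.23 Å at the transition state. The forecast of 2.30 Å for C3-C4 was 0.07 Å too long, which counts as a hit. The nitrogen-carbon bond comes out with N2-C1 measuring 2.32 Å. The forecast of 2.50 Å for N2-C1 was 0.18 Å too long. For scale, the path ends with C3-C4 measuring 1.54 Å at the product end of the path and N2-C1 measuring 1.49 Å.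

How far have the bonds come? By bond order is meant the Wiberg bond order in the IAO basis, by charge the IAO charge, at B3LYP-D3(BJ)/def2-SVP. On that scale the forming bonds stand at a C3-C4 bond order of 0.35 at the transition state and an N2-C1 bond order of 0.29. Among the bonds already present in the partners we find a C3-N5 bond order of 1.29, a C4-C1 bond order of 1.53 and an N5-N2 bond order of 2.27. C3-C4 has made 35% of its change in bond order, and N2-C1 has made 30% of its change in bond order. On average the two forming bonds stand at 33% of their change in bond order. The blind forecast that the transition state would be central does not hold: this is an early transition state.

For the energies that come next, unless the sentence names something else, read every energy as electronic energy at M06-2X/def2-TZVP on geometries from B3LYP-D3(BJ)/def2-SVP in the gas phase and every barrier as measured from the separated molecules. Across the whole step the computed balance is a reaction energy that comes to -34.0 kcal/mol in electronic energy between the separate, relaxed molecules of the two sides at M06-2X/def2-TZVP//B3LYP-D3(BJ)/def2-SVP in the gas phase. Now the cost of reaching the saddle point. Reshaping the partners has a price: the electronic distortion energy of partner A at B3LYP-D3(BJ)/def2-SVP in the gas phase, 20.1 kcal/mol, is larger than that of partner B, 11.5 kcal/mol. The distorted partners answer with an electronic interaction energy of -14.1 kcal/mol between the two distorted partners at the transition state at B3LYP-D3(BJ)/def2-SVP in the gas phase. A first figure for the climb is a barrier that comes to 17.4 kcal/mol in electronic energy above the separated molecules at B3LYP-D3(BJ)/def2-SVP in the gas phase. The reference figure for this step is a barrier that comes to 22.6 kcal/mol in electronic energy above the separated molecules at M06-2X/def2-TZVP//B3LYP-D3(BJ)/def2-SVP in the gas phase. The blind forecast of 17.5 kcal/mol for the barrier in electronic energy above the separated molecules at M06-2X/def2-TZVP//B3LYP-D3(BJ)/def2-SVP in the gas phase was 5.1 kcal/mol too low.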